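How high is the barrier for this step at palladium? The answer begins with the drawing.

`[Pd+:1]([c:4]1cc(/C=C/c2ccc(O)cc2)cnc1OCCO)(<-[P:2](C)(C)c1ccccc1)<-[OH:3][B-:5](O)(O)[c:6]1ccc(F)cc1>>[Pd:1]([c:4]1cc(/C=C/c2ccc(O)cc2)cnc1OCCO)(<-[P:2](C)(C)c1ccccc1)([c:6]1ccc(F)cc1)<-[OH:3][B:5](O)O`

In the starting complex, Pd1 carries a positive charge and holds C4 of a pyridine ring, P2 and O3. The neighbouring ring carbon bears an ether chain ending in a hydroxyl group, and the pyridine ring also carries an alkene arm ending in a phenol. O3 is a hydroxyl oxygen on B5, which carries a negative charge and holds further hydroxyl groups as well as C6 of a fluorophenyl ring, with the fluorine para to C6. In the end form, B5 is neutral and its only neighbours are oxygens. The phosphine is dimethylphenylphosphine, bound through P2. Pd1-C6 forms and C6-B5 breaks. What happens here is a transmetalation, in which an aryl group moves from boron to palladium. This is one step of the cycle, from a complex taken as formed.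

The forecaster, given only the drawing, read the start as a cationic, T-shaped centre with the site opposite P2 empty, so that no ligand had to leave before C6 attacked. It pictured C6 already leaning toward that site, with the fluorinated ring tilted over the metal. It then saw a ring closing through Pd1, O3, B5 and C6, as the electron-rich aryl slid to the electrophilic metal and B5 flattened toward trigonal. Palladium gave up little with O3 still attached, and the fluorine only slightly weakened the carbon as a nucleophile, but C6 had to arrive opposite the strong donor P2, so the forecaster judged the barrier modest rather than negligible. In the gas phase, it reasoned, neutralising the separated charges and replacing a bond from boron to aryl with a strong one from palladium to aryl should make the step clearly downhill, even with the boric acid left weakly held through O3. A downhill step then suggested a somewhat early saddle point, with the forming bond still longer than a finished one and the breaking bond only partly stretched.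

Now the calculation, starting with the energies. Barriers are gas-phase electronic energies above the starting form. The neural network potential OrbMol v2 was trained to reproduce ωB97M-V/def2-TZVPD; only one starting conformer was followed. The calculation gives a 12.8 kcal/mol barrier. On the barrier the forecaster said 10.0 kcal/mol, which is 2.8 kcal/mol too low. Start and end differ by 0.1 kcal/mol and count as level. For end minus start the guess was -20.0 kcal/mol, 19.9 kcal/mol too low.

The geometry comes next, beginning with the arrangement around the metal. At the transition state the four atoms on Pd1 pair off, C6 across from P2 and O3 across from C4. Pd1-C6 goes from 2.32 Å in the form it leaves to 2.15 Å at the transition state and to 2.03 Å in the form it reaches. On the forming bond at the saddle point the forecaster said 2.25 Å, which is 0.10 Å too long. C6-B5 is 1.66 Å in the form it leaves and 2.02 Å at the transition state. On the breaking bond at the saddle point the forecaster said 1.80 Å, which is 0.22 Å too short. The remaining atoms complete the account. The total of the angles between the oxygens at B5 is 329° in the form it leaves, 343° at the transition state and 360° in the form it reaches. Pd1-O3 is 2.12 Å in the form it leaves and 2.15 Å at the transition state. Pd1-P2 reads 2.27 Å at the transition state, against 2.22 Å in the form it leaves and 2.36 Å in the form it reaches. The angle C4-Pd1-O3 reads 171° at the transition state, against 175° in the form it leaves and 172° in the form it reaches.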